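`[CuH:4]<-1(<-[C]2N(c3c(C)cc(C)cc3C)C=CN2c2c(cc(cc2C)C)C)<-[CH2:2]=[CH:1]1[C@H](CCC(=O)N1CCCC1=O)N`

The organic partner here is a terminal alkene, held side-on by copper through C1 and C2. C2 is the bare methylene end, while C1 carries a carbon that bears a primary amine and a chain ending in an imide. Here is the step as drawn: `[CuH:4]<-1(<-[C]2N(c3c(C)cc(C)cc3C)C=CN2c2c(cc(cc2C)C)C)<-[CH2:2]=[CH:1]1[C@H](CCC(=O)N1CCCC1=O)N>>[Cu:4](<-[C]1N(C=CN1c1c(C)cc(cc1C)C)c1c(cc(C)cc1C)C)[CH2:2][CH2:1][C@H](CCC(=O)N1C(=O)CCC1)N`. The step is the shift of a hydride from copper to the inner carbon of a bound alkene. As drawn, C1-H4 forms, and Cu4-H4 and Cu4-C1 break. The origin of energies and geometries is a neural network potential named OrbMol v2; the potential was trained to reproduce ωB97M-V/def2-TZVPD, and geometries and energies carry a correction from a small network, which learned at that level from related steps but from none that leave copper on the end carbon. Arrows mark atoms through which ligands lend electrons to the metal, and arrows from neighbouring carbons stand together for one side-on hold. Now read what sits on the metal. The ligands of Cu4 at the start include a dimesityl imidazolylidene carbene, alongside the alkene and H4. That carbene sits on Cu4 through the ring carbon between its nitrogens, and it stays there through the whole step.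

The drawing leaves some questions for us. Which way round does the hydrogen add across the alkene? The drawing fixed the direction of addition, the calculation did not choose it, and the direction that puts Cu4 on C1 is not part of this account. Was the amine or the imide tried as the reacting group? No other reactive group of the molecule was examined. Which spin state was assigned to the complex? The complex was computed as a singlet throughout. Where does this sit in the wider catalytic sequence? This is a single step of the cycle, from a complex taken as already formed.

What do the bonds around the moving hydrogen look like along the way? Cu4-H4 is 1.58 Å in the starting form and 1.64 Å at the top of the barrier, and C1-H4 is 1.57 Å at the top of the barrier. Cu4-C1 passes from 2.04 Å in the starting form to 2.05 Å at the top of the barrier. In the starting form C1-C2 is 1.38 Å, at the top of the barrier 1.45 Å. In the final form, Cu4 still holds the carbene and is bonded to C2 by an ordinary sigma bond, and C1 has become a methylene carrying the former H4. The amine, the chain and the imide keep their connections. No bond lengths are given for the end, as too few were checked.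

Now for the energies. Gas-phase electronic energy is meant, counted from the starting minimum. The step has a 15.2 kcal/mol barrier. The barrier belongs to one starting conformer. The end lies 16.4 kcal/mol below the start, and that leaves an activation barrier of 31.6 kcal/mol for the way back. Keep one caveat beside these figures when you quote them: electronic energies include no zero-point energy, while a hydrogen moves in this step.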